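Which bonds change when the two molecules of this step combine, and how is the barrier of the step to be estimated?

In the sulfine `CC(C)/[CH:9]=[S+:7]/[O-:4]`, C9 bears one hydrogen and an isopropyl group and is doubly bonded to S7. S7 carries the formal positive charge, and O4, bonded to S7 alone, carries the formal negative charge. In the alkyne `CC(=O)OCC[C:6]#[CH:8]`, the terminal carbon C8 bears one hydrogen, and the internal carbon C6 bears a chain of two methylene groups that ends at the oxygen of an acetate ester. The ester group and the isopropyl group are drawn unchanged on both sides.

The reaction as drawn is `CC(C)/[CH:9]=[S+:7]/[O-:4].CC(=O)OCC[C:6]#[CH:8]>>CC(=O)OCC[C:6]1=[CH:8][O:4][S:7][C@@H:9]1C(C)C`.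

As drawn, from left to right, this step is a 1,3-dipolar cycloaddition of a sulfine (a thiocarbonyl oxide) to an alkyne.

C9 and O4 are the two ends of the three-atom unit C9, S7, O4, and C6 and C8 are the two ends of the triple bond. Two bonds form. C9-C6 joins the carbon bearing the isopropyl group to the carbon bearing the ester chain, and O4-C8 joins the oxygen to the terminal alkyne carbon. C9-S7 drops to a single bond, and C6-C8 drops to a double bond. The bond between S7 and O4 is drawn single on both sides. The hydrogens on C9 and C8 stay on those atoms.

The product has a new five-membered ring of C6, C8, O4, S7 and C9 and carries no formal charges. S7 is bonded to O4 and C9 alone, C8 bears O4 and its hydrogen, and C9 is a stereocentre bearing hydrogen, the isopropyl group, S7 and C6.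

Counted from the separated molecules; in this class two molecules meet at the saddle point; all at B3LYP-D3(BJ)/def2-SVP, geometries and harmonic frequencies too, as ideal gases at 298.15 K and 1 atm each. A Gibbs free energy of activation adds to the electronic barrier the changes in zero-point energy, thermal enthalpy and, times minus the temperature, entropy. The barrier goes from 11.4 kcal/mol in electronic energy to 25.8 kcal/mol in free energy: by +14.4 kcal/mol. By itself the entropy term is +13.7 kcal/mol: two molecules that moved freely are one unit at the saddle point, and that motion is now vibration. 615 reactions of the class are counted: their median correction is +13.8 kcal/mol, and four of five run from +12.6 kcal/mol to +15.3 kcal/mol; here it lies inside that range. For a further reaction of the class: its electronic barrier plus 13.8 kcal/mol, margin 1.5 kcal/mol: enough in at least four of five counted reactions. For this reaction the sum is 25.2 kcal/mol, the computed barrier 25.8 kcal/mol: a gap of 0.6 kcal/mol, inside the margin. The def2-SVP basis is too small for the bonds of oxidised sulfur. With the geometries unchanged, a better level, ωB97M-V/def2-TZVP, gives this step an electronic barrier of 23.0 kcal/mol.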